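Notes to self on one step. The forecaster could see the drawn step, `NC(=O)C[N:3](CCC[CH2:4][Br:5])[C@H]1CCc2cc(OCc3ccccc3F)ccc21>>NC(=O)C[N+:3]1([C@H]2CCc3cc(OCc4ccccc4F)ccc32)CCC[CH2:4]1.[Br-:5]`, with the bonds that change marked. It could see no number from the calculation.

The drawing shows a cyclisation in which an amine displaces bromide from its own chain.

In the reactant N3 carries three groups: the primary amide arm, a ring carbon of the indane unit, and a four-carbon chain whose far end, C4, bears Br5. N3-C4 forms and C4-Br5 breaks. The new ring in the product is five-membered and holds a positively charged nitrogen, and bromide stands apart as the anion.

The forecaster reasoned that a neutral molecule parting into opposite charges in gas phase gets no outside stabilisation. That should push the barrier up. The chain should hold the nucleophile close to C4, and bromide should leave readily, which should pull the barrier down. A bent approach in closing the ring and a nitrogen made less basic by the nearby carbonyl group should work against that help. The forecaster thought the amide hydrogens could reach the departing bromide and steady its growing negative charge. The cationic centre should also hold the bromide by attraction. The forecaster concluded with one committed figure for the free energy barrier.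

The forecaster reasoned that charge separation in gas phase should give a late transition state. The forecaster argued that bromide would have to be far out before the new bond paid back the cost. It expected a strongly stretched C4-Br5 and a fairly short N3-C4. The ring should keep N3-C4 from getting much shorter than that. It then guessed a length for each.

Now the calculation. Behind the energies and coordinates stands a neural network potential, OrbMol v2. Barriers start from the path's first minimum, as gas-phase free energy (low modes treated after Grimme, at 298 K and 1 atm).

This ring closure carries a barrier that comes to 28.1 kcal/mol. The blind forecast of 24.0 kcal/mol for the barrier lay 4.1 kcal/mol too low. Next comes a reaction energy of -3.2 kcal/mol from the first minimum to the last, with the products together as an ion pair. The path was traced from a single initial conformer.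

Turning to the new bond, the calculation gives an N3-C4 distance of 2.03 Å at the saddle. The forecast of 2.02 Å for N3-C4 lay 0.01 Å too short. The closed ring comes with N3-C4 of length 1.51 Å in the path's last minimum.

GFN2-xTB gave the Wiberg bond orders. They give an N3-C4 bond order of 0.35 at the transition state and a C4-Br5 bond order of 0.51.

On the bromide side, the structures show C4-Br5 at 1.95 Å at the path's reactant end and C4-Br5 at 2.55 Å at the transition state. The guess of 2.60 Å for C4-Br5 proved 0.05 Å too long. The potential approximates ωB97M-V/def2-TZVPD.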